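What could the forecaster see, and what stayed hidden from it? It had the structures, the bonds that change, the level and the medium, and the numbers of the calculation stayed out of its sight. The step is drawn as `n1c(nn2c(n1)nnc2)N(C(CO)(CO)CO)[C:3](=[O:5])[O:4][C:2]([CH3:9])(C)C>>C[C:2](C)=[CH2:9].n1nc2n(nc1N(C(CO)(CO)CO)[C:3]([OH:5])=[O:4])cnn2`. This is a loss of isobutene from a tert-butyl carbamate. C2 is the tertiary carbon joined to O4, C9 is a methyl carbon on C2, and O5 is the carbonyl oxygen on C3. The nitrogen on C3 also bears a fused ring system and a carbon with three hydroxymethyl groups. O5-H9 forms, while C2-O4 and C9-H9 break. C2-C9 and O4-C3 each rise to a double bond, and C3-O5 becomes single.

The forecaster pictured a thermal concerted elimination with O5 pulling H9 from C9. The forecaster reasoned that C2-O4 would stretch well ahead of the proton transfer. The tertiary centre at C2 should stabilise the resulting charge separation. The forecaster judged that the electron-poor ring would make the carbamate a better leaving group and would lower the barrier. It thought that the loosened transition state would gain some entropy. The forecaster expected a free energy cost a little under the electronic barriers of simple tert-butyl esters and carbamates in the gas phase. H9 was expected to sit close to the middle between C9 and O5, with C9-H9 and O5-H9 equal in length. The forecaster reasoned that the strongly basic developing carboxylate oxygen would pull H9 and that the cation-like fragment would acidify the methyl group. It argued that the better leaving group would slightly favour a cation-like structure with incomplete proton transfer.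

Three quantities now need numbers: the barrier and the lengths of C9-H9 and O5-H9 in the transition structure. Gas-phase free energy (low modes after Grimme, 298 K, 1 atm) is meant, counted from the minimum on the reactant side. The origin of both energies and geometries is a neural network potential, OrbMol v2. The potential mimics ωB97M-V with def2-TZVPD. A small network taught on similar steps at the potential's target DFT level corrected the electronic energies.

What separates the two sides of the step? Here the step has an 11.4 kcal/mol reaction energy from the first minimum to the last, with the products together as one complex. How high is the climb between them? The computation shows a barrier of 32.5 kcal/mol. The blind guess of 33.0 kcal/mol for the barrier lay 0.5 kcal/mol too high. The path was traced from a single initial conformer.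

What happens to the bonds around the hydrogen? Bond orders are of Wiberg's kind, taken from GFN2-xTB. The reactant has C2-O4 at 1.48 Å at the reactant end, and the saddle point shows C2-O4 of length 2.43 Å at the saddle point with a C2-O4 bond order of 0.07. Around C3, the optimised structure carries a C3-O5 bond order of 1.40 and an O4-C3 bond order of 1.62. For the carbon pair of the new alkene, the same structure has a C2-C9 bond order of 1.38.

What remains is H9 itself, between C9 and O5. On the carbon side, the reactant has a C9-H9 separation of 1.09 Å at the reactant end of the path, and the transition state shows a C9-H9 bond order of 0.56 in the transition structure and a C9-H9 distance of 1.23 Å in the transition state. The guess of 1.31 Å for C9-H9 was 0.08 Å too long. On the oxygen side, the product has an O5-H9 distance of 0.99 Å at the path's end, and the transition state shows an O5-H9 bond order of 0.23 at the transition state and an O5-H9 distance of 1.47 Å at the saddle. The forecast of 1.31 Å for O5-H9 came out 0.16 Å too short. The drawing leaves out a hydrogen bond from a hydroxyl hydrogen to O5, present at all three points. The thermal terms come from the uncorrected potential.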